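Let us put the reaction on the board, with the methoxy member as drawn: `CO[C:1]([CH:4]=[CH2:5])=[CH2:6].CC(=O)OC[CH:7]=[O:9]>>CO[C:1]1=[CH:4][CH2:5][C@@H:7](COC(C)=O)[O:9][CH2:6]1`. We start by reading off what sits where. C1 carries the methoxy group, C6 is the methylene end attached to C1, and C5 is the methylene end of the vinyl arm at C4. The aldehyde `CC(=O)OC[CH:7]=[O:9]` brings O9 and C7, and C7 bears the acetoxymethyl group. Two bonds form, C5-C7 and C6-O9, and they close a ring of six atoms. C1 itself takes on no new bond; it stands next to C6, an atom that does. The other member keeps the same aldehyde and has a bromine atom on C1 in place of the methoxy group: `C=CC(=C)Br`.

The forecaster reasoned that the aldehyde would be the electron-poor partner and that the diene would donate into it. The forecaster expected the methoxy group to donate strongly into the diene and to lower the barrier. The forecaster judged that bromine would mildly deactivate the diene. It reasoned that C6 would be the most nucleophilic terminus with a donor on C1, yet that C6 would receive the oxygen and not the carbon C7. The forecaster argued that this mismatch would waste part of the donor's advantage. The forecaster concluded that the methoxy member would have the lower barrier by a margin that the mismatch would trim.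

What follows is electronic energy at ωB97M-V/def2-TZVP on geometries from B3LYP-D3(BJ)/def2-SVP in the gas phase, with each barrier counted from the separated molecules, wherever nothing else is named. The blind forecast that the methoxy member would have the lower barrier does not hold: the barrier in electronic energy above the separated molecules at ωB97M-V/def2-TZVP//B3LYP-D3(BJ)/def2-SVP in the gas phase for the methoxy member, 29.8 kcal/mol, is higher than that for the bromo member, 26.1 kcal/mol. On the size of the gap, the blind forecast of 2.5 kcal/mol for the gap by which the methoxy member would lie below the other, both barriers taken in electronic energy above the separated molecules at ωB97M-V/def2-TZVP//B3LYP-D3(BJ)/def2-SVP in the gas phase, came out 6.2 kcal/mol too large. As one figure for the pair, the barrier in electronic energy above the separated molecules at ωB97M-V/def2-TZVP//B3LYP-D3(BJ)/def2-SVP in the gas phase of the methoxy member lies 3.7 kcal/mol above that of the bromo member. A second pair of barriers sits beside these: the barrier in electronic energy above the separated molecules at B3LYP-D3(BJ)/def2-SVP in the gas phase for the methoxy member, 22.3 kcal/mol, is higher than that for the bromo member, 19.0 kcal/mol.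

Now we turn to the two transition states, both exo, and take the bonds one at a time. We begin beside the change, with the bond that closes on C6: C6-O9 at the transition state of the methoxy member, 2.08 Å, is longer than that bond at the transition state of the bromo member, 2.02 Å. At the other terminus, C5-C7 at the transition state of the methoxy member, 1.97 Å, is shorter than that bond at the transition state of the bromo member, 2.05 Å.

We still want a measure for the bonds taken as a pair. The bond orders are of Wiberg's kind, in the IAO basis, at B3LYP-D3(BJ)/def2-SVP. With that measure, the mean share of their change in bond order that the two forming bonds have made at the transition state of the bromo member, 43%, and that at the transition state of the methoxy member, 44%, are about the same. Along the path, the transition state is central in both members. For the evenness of the two bonds, the synchronicity at the transition state of the bromo member, 0.88, is larger than that at the transition state of the methoxy member, 0.81. At the product end, the reaction energy in electronic energy between the separate, relaxed molecules of the two sides at ωB97M-V/def2-TZVP//B3LYP-D3(BJ)/def2-SVP in the gas phase for the bromo member, -28.9 kcal/mol, is lower than that for the methoxy member, -27.4 kcal/mol.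

Does the C5-C7 distance at the transition state go along with the barrier here?

In this pair the lower barrier in electronic energy above the separated molecules at ωB97M-V/def2-TZVP//B3LYP-D3(BJ)/def2-SVP in the gas phase goes with the longer C5-C7 distance at the transition state.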